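`[Ni:4]([Br:6])(<-[C:1]1N(C)C(C)=C(C)N1C)[CH2:5][CH2:3]c1c(Cl)c(ccc1)C1c2c(CON=1)cccc2`

The organic partner is an alkyl chain bound to Ni4 through C5, and the next carbon along it, C3, carries a chlorinated benzene ring, which in turn bears a benzo-fused ring holding oxygen and nitrogen. The step, from start to end: `[Ni:4]([Br:6])(<-[C:1]1N(C)C(C)=C(C)N1C)[CH2:5][CH2:3]c1c(Cl)c(ccc1)C1c2c(CON=1)cccc2>>[NiH:4]<-1(<-[C:1]2N(C)C(C)=C(N2C)C)([Br:6])<-[CH:3](=[CH2:5]1)c1cccc(C2c3c(CON=2)cccc3)c1Cl`

The step is the loss of a beta hydrogen from a nickel alkyl to the metal. The ligands of Ni4 at the start include a tetramethyl imidazolylidene carbene and bromide. Behind both geometries and energies stands OrbMol v2, which is a neural network potential. By the drawing, Ni4-H3 forms while C3-H3 breaks; C3 joins Ni4 as part of the bound alkene. At the start H3 and C3 are held by Ni4 in an agostic contact, which the drawing does not show. The complex was taken as a singlet throughout.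

The forecaster had the drawing, the kind of step, the method and a note on the starting form, and no number. The forecaster judged the start to be well advanced along the path already, with an electron-poor, low-coordinate nickel centre that had drawn C3-H3 into a strong agostic contact, stretching that bond and bringing the metal toward H3 before the step began. The carbene, a strong donor opposite C5, seemed to weaken the Ni4-C5 link and ready it to turn into a side-on alkene hold, while the site opposite bromide, a weak donor, looked well suited to a hydride. The breaking bond was benzylic and the new alkene conjugated with the ring, which helped, though the forecaster allowed only a modest effect, as the chlorine beside the chain twisted the ring somewhat and pulled electrons away. The ring's bulk sat far from the metal, the compact carbene added little strain, and the distant heterocycle was taken as a spectator. What remained was mainly a shift of H3 from C3 to the metal with a small rotation of the C3-C5 unit, and part of the agostic stabilisation had to be given up, so the forecaster settled on a low barrier. At the transition state, H3 was pictured as already almost bound to the metal, with its bond there only slightly longer than in a finished nickel hydride.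

Now for what the calculation found. In the starting form C3-H3 is 1.22 Å. In the starting form Ni4-C3 is 2.12 Å. In the starting form Ni4-H3 is 1.62 Å, at the top of the barrier 1.45 Å, in the final form 1.45 Å. The guess for Ni4-H3 at the transition state, 1.47 Å, proved 0.02 Å too long. In the starting form C5-C3 is 1.48 Å, at the top of the barrier 1.40 Å, in the final form 1.36 Å. Ni4-C5 is 1.89 Å in the starting form and 2.00 Å at the top of the barrier. In the starting form Ni4-C1 is 1.96 Å, at the top of the barrier 1.90 Å, in the final form 1.87 Å. Ni4-Br6 goes from 2.31 Å through 2.37 Å at the top of the barrier to 2.40 Å. The saddle-point length of C3-H3 is left out, as the method fixes it less well. On Ni4, C5 lies opposite C1 at the start and the former H3 opposite Br6 at the end; rearranged forms were not computed.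

OrbMol v2 aims to copy ωB97M-V/def2-TZVPD; a small network trained at that level on similar steps corrected the electronic energies. The electronic energies contain no zero-point energy, while a hydrogen moves in this step. The zero is the first minimum, in gas-phase electronic energy, unless said otherwise. The computation shows an activation barrier of 2.3 kcal/mol in electronic energy. The barrier is that of one starting conformer. For the barrier in electronic energy the forecast came to 6.0 kcal/mol, 3.7 kcal/mol too high. The step also carries a free energy barrier of 2.0 kcal/mol at 298 K and one atmosphere (low modes treated after Grimme). The thermal terms were taken from the uncorrected potential. The end lies 1.0 kcal/mol above the start in electronic energy. The free energy of the step at 298 K comes to 0.6 kcal/mol. In one direction, forward or back, the barrier is near the method's error. Only this one step of the cycle was computed.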